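I begin with the ring of atoms in which the bonds change, and I read it off the reaction as drawn: `C[N+:9]([B-:4](F)(F)[CH2:3][C:5](c1ccc(Br)cc1)=[CH2:2])=[CH2:1]>>C[N:9]([B:4](F)F)[CH2:1][CH2:2][C:5](c1ccc(Br)cc1)=[CH2:3]`. I walk round it: C1, N9, B4, C3, C5, C2. That makes six atoms. C1 is a methylene end, double-bonded to N9, which also carries a methyl group and the formal plus charge. B4 holds two fluorines and the formal minus charge. C3 is a methylene between B4 and C5. C5 carries the bromophenyl group and a double bond to the methylene end C2.

Now I mark the changes, bond by bond. C2-C1 forms. C3-B4 breaks. C5-C3 rises to a double bond. C2-C5 drops to a single bond. N9-C1 drops to a single bond. On the right-hand side, N9 and B4 carry no formal charge. That settles the drawing.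

As drawn, from left to right, this step is a transfer of the allyl group from boron to the imine carbon within the adduct of an allylborane with an imine, over a ring of six, giving an aminoborane.

At the saddle point, the ring is a chair. How high does that saddle point stand? And what happens to its height as I change the kind of energy? I take the kinds one at a time, starting from the bare electronic energy.

Unless something else is named, barriers are counted from the reactant at its lowest located minimum and given in electronic energy, in the gas phase, at ωB97M-V/def2-TZVP//B3LYP-D3(BJ)/def2-SVP. The step faces a 7.0 kcal/mol barrier above the reactant at its lowest located minimum, in electronic energy at ωB97M-V/def2-TZVP//B3LYP-D3(BJ)/def2-SVP in the gas phase.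

Zero-point energy is my next term. With it, the step faces a 7.2 kcal/mol barrier above the reactant at its lowest located minimum, in electronic energy with zero-point energy at ωB97M-V/def2-TZVP//B3LYP-D3(BJ)/def2-SVP in the gas phase. Going from electronic energy to electronic energy with zero-point energy at B3LYP-D3(BJ)/def2-SVP in the gas phase moves the barrier, counted from the reactant at its lowest located minimum, by 0.2 kcal/mol: the two values count as about the same.

The enthalpy of activation is the enthalpy of the transition state minus that of the reactant, each being the electronic energy plus zero-point and thermal energy. I place the step at a 6.4 kcal/mol barrier above the reactant at its lowest located minimum, in enthalpy at ωB97M-V/def2-TZVP//B3LYP-D3(BJ)/def2-SVP in the gas phase. Going from electronic energy to enthalpy at B3LYP-D3(BJ)/def2-SVP in the gas phase moves the barrier, counted from the reactant at its lowest located minimum, by 0.6 kcal/mol: the two values count as about the same.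

Now I go on to free energy. The calculation puts before the step an 8.5 kcal/mol barrier above the reactant at its lowest located minimum, in free energy (harmonic, 1 atm) at ωB97M-V/def2-TZVP//B3LYP-D3(BJ)/def2-SVP in the gas phase. Going from electronic energy to free energy (harmonic, 1 atm) at B3LYP-D3(BJ)/def2-SVP in the gas phase raises the barrier, counted from the reactant at its lowest located minimum, by 1.5 kcal/mol.

I turn to the treatment of the low modes. Here I read an 8.0 kcal/mol barrier above the reactant at its lowest located minimum, in free energy (low modes after Grimme, 1 atm) at ωB97M-V/def2-TZVP//B3LYP-D3(BJ)/def2-SVP in the gas phase. Going from electronic energy to free energy (low modes after Grimme, 1 atm) at B3LYP-D3(BJ)/def2-SVP in the gas phase moves the barrier, counted from the reactant at its lowest located minimum, by 1.0 kcal/mol: the two values count as about the same.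

The standard state is the last thing I change. Now I read an 8.5 kcal/mol barrier above the reactant at its lowest located minimum, in free energy (harmonic, 1 M) at ωB97M-V/def2-TZVP//B3LYP-D3(BJ)/def2-SVP in the gas phase. With the low modes treated as before, I have an 8.0 kcal/mol barrier above the reactant at its lowest located minimum, in free energy (low modes after Grimme, 1 M) at ωB97M-V/def2-TZVP//B3LYP-D3(BJ)/def2-SVP in the gas phase.

Where does the step lead? The path shows a reaction energy that comes to -23.3 kcal/mol between the minima at the two ends of the path, in electronic energy at B3LYP-D3(BJ)/def2-SVP in the gas phase. The step has a reaction energy that comes to -24.8 kcal/mol between the minima at the two ends of the path, in electronic energy at ωB97M-V/def2-TZVP//B3LYP-D3(BJ)/def2-SVP in the gas phase.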